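The step as drawn is `N#Cc1ccc([N:8]=[N+:5]=[N-:3])cc1.O=C1OC[CH:7]=[CH:6]1>>N#Cc1ccc([N:8]2[N:5]=[N:3][C@H:6]3C(=O)OC[C@@H:7]23)cc1`. On the left, N8 carries a benzene ring with a cyano group at the position opposite, N5 stands in the middle of the azide chain, and N3 is the terminal nitrogen, with no substituent on it. The other molecule is a five-membered ring that holds an ester group and one carbon-carbon double bond. C6 and C7 are the two atoms of that double bond. C6 is bonded directly to the carbonyl carbon of the ester group, whereas C7 is bonded to the ring methylene group, which carries the ring oxygen. Each alkene carbon therefore has a different neighbour.

Across the arrow, N8 with its benzene ring is joined to C7, the carbon on the methylene side, and N3 is joined to C6, the carbon on the carbonyl side. N8-C7 and N3-C6 are the two new bonds, and they close a new ring through N8, N5, N3, C6 and C7. In the drawing, C7-C6 drops to a single bond and N8-N5 drops to a single bond as well. C6 and C7 each keep one hydrogen and are drawn as stereocentres. The step drawn here, read from left to right, is a 1,3-dipolar cycloaddition of an azide to an alkene.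

To follow this step along its path, two conventions are needed: the level is B3LYP-D3(BJ)/def2-SVP in the gas phase, the energies are given in electronic energy and a barrier is counted from the complex of the two partners, unless something else is named, and by bond order is meant the Wiberg bond order in the IAO basis. The path runs in one stage.

Where does the transition state lie on that path? The transition state lies at 47% of the stretch of the path in which the bonds change. The pairs to look at there are N8 with C7 and N3 with C6: once 47% of the stretch of the path in which the bonds change lies behind, the electronic energy at B3LYP-D3(BJ)/def2-SVP in the gas phase has come to 22.4 kcal/mol above the complex of the two partners; N8-C7 measures 2.08 Å (bond order 0.36), N3-C6 measures 2.12 Å (0.37).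

How high is the barrier for this step? The calculation gives a barrier of 22.4 kcal/mol at B3LYP-D3(BJ)/def2-SVP in the gas phase, in electronic energy, above the complex of the two partners. Beside it stands a barrier of 26.2 kcal/mol at ωB97M-V/def2-TZVP//B3LYP-D3(BJ)/def2-SVP in the gas phase, in electronic energy, above the complex of the two partners.

Do N8-C7 and N3-C6 change together, or one after the other? Along the path N3-C6 and N8-C7 change together.

Which of the two new bonds has come further at the transition state? N8-C7 and N3-C6 are about equally far along at the transition state.

How far have the bond changes come at that saddle point, taken over the path? Judged by how far the bond changes have come at the transition state, 38% on average (under 40% early, over 60% late), the transition state is early; the per cent of the stretch says where it lies on the way, which is another measure.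

Then look at N8-C7 and N3-C6 again: once 97% of the stretch of the path in which the bonds change lies behind, the electronic energy at B3LYP-D3(BJ)/def2-SVP in the gas phase has come to 6.0 kcal/mol below the complex of the two partners; N8-C7 measures 1.57 Å (bond order 0.90), N3-C6 measures 1.57 Å (0.92). The path goes on beyond the point at 97% of that stretch: the energy there is still 8.1 kcal/mol above the minimum at the product end of the path. The step has a reaction energy of -14.1 kcal/mol at B3LYP-D3(BJ)/def2-SVP in the gas phase, in electronic energy, between the minima at the two ends of the path.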